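`FC(F)(F)C[C@:9]1([F:3])[N:4]=[N:6]1`

Fluorine F3 and a methylene group carrying a trifluoromethyl group sit on C9 in the reaction as drawn, `FC(F)(F)C[C@:9]1([F:3])[N:4]=[N:6]1>>FC(F)(F)C[C:9][F:3].[N:4]#[N:6]`. The step drawn here, read from left to right, is a loss of dinitrogen from a diazirine to a carbene. The left side is one molecule, `FC(F)(F)C[C:9]1([F:3])[N:4]=[N:6]1`, and its core is a three-membered ring of one carbon and two nitrogens. The right side is two molecules: the carbene `[F:3][C:9]CC(F)(F)F` and dinitrogen, `[N:4]#[N:6]`. The methylene group stands between C9 and the trifluoromethyl group, which puts that group one carbon away from the reacting carbon. N4 and N6 carry no substituent at all; each is bonded only to C9 and to the other nitrogen. Two bonds break, C9-N4 and C9-N6, and no bond forms between atoms that were apart on the left. N4-N6 is drawn double in the ring and triple in the free molecule on the right. C9 has four bonds on the left and two on the right. No atom on either side bears a formal charge as drawn.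

Both reaction energies are taken between the separate, relaxed molecules of the two sides, the reactant side's energy being taken off the product side's; the geometries, the harmonic frequencies and the energies all come from one level, B3LYP-D3(BJ)/def2-SVP in the gas phase; the class is one in which one molecule becomes two; free energies are for ideal gases at 298.15 K, each species at 1 atm. For this step the calculation gives a reaction energy of 14.2 kcal/mol in electronic energy and of -0.4 kcal/mol in free energy: its correction is -14.6 kcal/mol. By itself the entropy term is -11.6 kcal/mol: each of the two products has translation and rotation of its own, where the one reactant had a single share; the rest of the correction, -3.0 kcal/mol, is zero-point energy and thermal enthalpy. Over 8,144 computed steps of every class in which one molecule becomes two (up to 24 non-hydrogen atoms), around a median of -15.1 kcal/mol, four in five of the corrections lie from -17.1 kcal/mol to -13.3 kcal/mol; for a similar step of a class not counted here: take 15.1 kcal/mol off its electronic reaction energy; margin 2.0 kcal/mol. That margin comes from the steps counted, most of which lose a small molecule, and does not hold for every class: many steps that split a molecule take off about 18 kcal/mol. In this class by itself 107 steps are counted: a median correction of -14.3 kcal/mol, with four in five from -14.8 kcal/mol to -12.9 kcal/mol; the step told here stands inside that range. For a further step of the class: take 14.3 kcal/mol off its electronic reaction energy to obtain the one in free energy; margin 1.4 kcal/mol, that range's farthest reach from its median; it is the correction's spread that the margin measures: how accurate the reaction energy is at this level is another matter. The coarser rule, worked on this step, gives -0.9 kcal/mol where the calculation has -0.4 kcal/mol: 0.5 kcal/mol apart, inside the coarser rule's margin of 2.0 kcal/mol. With the class's median instead, 14.2 kcal/mol less 14.3 kcal/mol makes -0.1 kcal/mol, 0.3 kcal/mol away from the computed -0.4 kcal/mol, inside the class's margin of 1.4 kcal/mol; the nearer estimate is the class's. B3LYP-D3(BJ)/def2-SVP puts this step's electronic reaction energy too high: on the same geometries ωB97M-V/def2-TZVP gives +7.4 kcal/mol.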